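Notes on one step: `[cH:4]1[cH:2][n:1][n:7][cH:6][n:3]1.C/[CH:5]=[CH:8]/C(F)(F)F>>C[C@@H:5]1[C@H:2]2[CH:4]=[N:3][C@H:6]([N:7]=[N:1]2)[C@H:8]1C(F)(F)F`. On the ring, C6 sits between N3 and N7, while C2 has N1 and C4 as neighbours. On the alkene, C5 carries a methyl group and C8 carries the trifluoromethyl group. Two bonds form, C2-C5 and C6-C8. N1-N7 rises to a double bond and so does C4-N3; C5-C8 drops to a single bond.

As drawn, from left to right, this step is a Diels-Alder reaction of an azine with an alkene or allene.

What to expect from the structures alone? The forecaster reasoned that the three ring nitrogens would want an electron-rich alkene. It reasoned that the methyl group on C5 would help and that the trifluoromethyl group on C8 would work against the reaction. It thought the ring's lost stabilisation would push the barrier up too. The forecaster judged that C6 would be the most electrophilic ring atom but would have to bond to C8. It reasoned that C8 would be depleted by the trifluoromethyl group, probably mistakenly, as that group draws π density mainly from the far carbon, C5. It argued that C5 would be the more nucleophilic alkene carbon (probably also a mistake, as both substituents polarise the π bond towards C8) and that C2 would be a somewhat less electrophilic partner. The forecaster expected C2-C5 to change before C6-C8. It expected one stage along the path, with no pause after the first bond. It pictured a transition state midway along the path, given the barrier it expected and a product that gives up the ring's stabilisation.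

Now the calculation. Unless something else is named, barriers are counted from the complex of the two partners and given in electronic energy, in the gas phase, at B3LYP-D3(BJ)/def2-SVP. By bond order is meant the Wiberg bond order in the IAO basis, by charge the IAO charge.

Follow C2-C5 and C6-C8 along the path. 4% into the stretch of the path in which the bonds change, the electronic energy at B3LYP-D3(BJ)/def2-SVP in the gas phase stands at 11.8 kcal/mol above the complex of the two partners; C2-C5 is 2.66 Å long (bond order 0.05), C6-C8 is 2.59 Å long (0.06).

Where does the transition state lie? The transition state lies at 54% of the stretch of the path in which the bonds change. At the saddle, look again at C2, C5, C6 and C8: 54% into the stretch of the path in which the bonds change, the electronic energy at B3LYP-D3(BJ)/def2-SVP in the gas phase stands at 24.6 kcal/mol above the complex of the two partners; C2-C5 is 2.16 Å long (bond order 0.38), C6-C8 is 2.12 Å long (0.40).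

The path goes on beyond the point at 54% of that stretch: the energy there is still 32.9 kcal/mol above the minimum at the product end of the path. The calculation finds a -8.3 kcal/mol reaction energy between the minima at the two ends of the path, in electronic energy at B3LYP-D3(BJ)/def2-SVP in the gas phase.

How high is the climb itself? The calculation has a barrier that comes to 26.6 kcal/mol above the complex of the two partners, in electronic energy at ωB97M-V/def2-TZVP//B3LYP-D3(BJ)/def2-SVP in the gas phase. The path's own energies give a barrier that comes to 24.6 kcal/mol above the complex of the two partners, in electronic energy at B3LYP-D3(BJ)/def2-SVP in the gas phase. The blind forecast of 29.0 kcal/mol for the barrier in electronic energy above the complex of the two partners at B3LYP-D3(BJ)/def2-SVP in the gas phase turned out 4.4 kcal/mol too high.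

How far have the bond changes come at the transition state? The blind forecast that the transition state would be central holds: judged by how far the bond changes have come at the transition state, 42% on average (under 40% early, over 60% late), the transition state is central; the per cent of the stretch says where it lies on the way, which is another measure.

Do the two new bonds change one after the other? The blind forecast that C2-C5 would change before C6-C8 along the path does not hold: along the path C6-C8 and C2-C5 change together. C6-C8 has made half of its change by 58% of the stretch of the path in which the bonds change; C2-C5 has made half of its change by 60% of that stretch.

On the shape of the path, the blind forecast that the path would run in one stage holds: along the path the bonds change in one stage. For steps of this kind the more reliable ωB97M-V/def2-TZVP puts the reaction energy about 6 kcal/mol lower than B3LYP-D3(BJ)/def2-SVP does, which would make it about -14 kcal/mol for this step.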